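How high is the barrier to this one step? Let us put the structures on the board: `c1cccc2cccc(N[C@H](c3ccc(cc3)Cl)[c:6]3sc(NC(=O)c4ccc(cc4)OC)n[cH:8]3)c21.[CH3:1]>>N1[C@H:8]([C:6](SC=1NC(=O)c1ccc(OC)cc1)[C@H](Nc1cccc2c1cccc2)c1ccc(cc1)Cl)[CH3:1]`. The change drawn is an attack of a small carbon radical at a carbon of a five-membered aromatic ring.

Now we read the drawing. The substrate carries a ring of five members, with sulfur and nitrogen among them. In that ring, C8 bears a hydrogen and is bonded to the ring nitrogen and to C6. C6 is bonded to sulfur and carries the side chain, whose first carbon bears a chlorophenyl group and a naphthylamino group. The methyl radical brings C1. One new bond is drawn: C8-C1 forms. None breaks. C8-C6 drops to a single bond. In the product, C8 holds four different groups, and C6 is drawn as the radical carbon, with three neighbours.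

Two distances now interest us. How close are C1 and C8 at the transition state? And how long is C8-C6 there, beside its length on the two sides of the step?

The saddle point shows C8-C1 at 2.18 Å at the saddle point and a C8-C6 distance of 1.38 Å at the saddle point. For comparison, the two sides of the step carry a C8-C6 distance of 1.35 Å at the reactant end of the path and a C8-C6 distance of 1.50 Å at the product end of the path. Once bonded, the two carbons show C8-C1 measuring 1.53 Å at the product end of the path.

Now to the energy: the scale is gas-phase electronic energy, from the separate molecules. The origin of the structures and energies is OrbMol v2, a neural network potential. For our opening question, the computation returns a 7.2 kcal/mol barrier. And where does the step finish? Its balance is a -21.8 kcal/mol reaction energy, between the separated, relaxed molecules of the two sides. The path was traced from one initial conformer. The potential mimics ωB97M-V with def2-TZVPD. To match DFT on similar steps, the energy of the separated reactants was raised by four tenths of a kcal/mol.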